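In the step as drawn, `CC(C)/[CH:3]=[CH:4]/[CH2:6][Se@:8](C)=[O:2]>>CC(C)[C@H:3]([CH:4]=[CH2:6])[O:2][Se:8]C`, an isopropyl group sits on C3 and a methyl group on Se8. The step drawn here, read from left to right, is a [2,3]-sigmatropic rearrangement of an allylic sulfoxide or selenoxide (the Mislow-Evans type). The left side is the allylic selenoxide: C6 is a methylene carbon joined to Se8, Se8 also carries a doubly bonded O2, and a trans double bond joins C3 and C4. Se8 is drawn as a stereocentre. The right side is a selenenate ester: O2 links Se8 to C3, and C3 is now the stereocentre as drawn, bearing a hydrogen, the isopropyl group, O2 and C4. C4 and C6 make up a terminal vinyl group. The new bond is C3-O2, and C6-Se8 is lost. C3-C4 drops to a single bond, C4-C6 rises to a double bond, and Se8-O2 drops to a single bond. Both levels are run on one set of geometries, from B3LYP-D3(BJ)/def2-SVP; each reaction energy is taken between the reactant and the product, each at its lowest located minimum; the energies are electronic, in the gas phase. For this step the calculation gives a reaction energy of -18.2 kcal/mol at B3LYP-D3(BJ)/def2-SVP and of -11.4 kcal/mol at B3LYP-D3(BJ)/def2-TZVP, a shift of +6.8 kcal/mol. Among the 139 steps counted for this class, the median shift is +11.6 kcal/mol and eight of ten fall between +6.5 kcal/mol and +13.0 kcal/mol; this step is among those counted and lies inside that span. For a further step in this class, the class's rule gives that step's reaction energy at B3LYP-D3(BJ)/def2-TZVP as the one at B3LYP-D3(BJ)/def2-SVP plus 11.6 kcal/mol, give or take 5.1 kcal/mol, that span's farthest reach from its median; the margin tells how well the one level can stand in for the other in this class, not how accurate either is. For this step the rule yields -18.2 kcal/mol plus 11.6 kcal/mol, that is -6.6 kcal/mol; the calculation at B3LYP-D3(BJ)/def2-TZVP has -11.4 kcal/mol, 4.8 kcal/mol away, inside the margin.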